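In `CC(C)(C)C[C@@:5]1([Cl:1])[N:6]=[N:4]1>>CC(C)(C)C[C:5][Cl:1].[N:6]#[N:4]`, the bonds to break are C5-N6 and C5-N4, and no two atoms that stand apart in the reactant are joined in the products. The step drawn here, read from left to right, is a loss of dinitrogen from a diazirine to a carbene.

The reactant `CC(C)(C)C[C:5]1([Cl:1])[N:6]=[N:4]1` is a neutral molecule built on a three-membered ring of C5, N6 and N4. C5 is the one carbon of this ring, and N6 and N4 are linked to each other by a double bond. Each nitrogen has exactly two neighbours, C5 and the other nitrogen, and neither carries a hydrogen or a formal charge. C5 has four neighbours: N6, N4, Cl1 and the carbon of a methylene group. It carries no hydrogen. The methylene group links C5 to a tert-butyl group, whose central carbon bears three methyl groups. Both bonds to break belong to the ring and both end at C5, one at each nitrogen. Breaking C5-N6 and C5-N4 opens the ring and parts the two nitrogen atoms from carbon as one unit, with the link between them intact. The bond C5-Cl1 is drawn single in the reactant and in the product. The side chain stands the same on both sides of the arrow, with each of its carbon-carbon and carbon-hydrogen bonds as drawn in the reactant.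

One molecule gives two. In the carbene `CC(C)(C)C[C:5][Cl:1]`, C5 now bears two substituents, Cl1 and the methylene carbon, and no ring remains. In `[N:6]#[N:4]`, N6-N4 rises to a triple bond, and neither nitrogen has any other neighbour.

B3LYP-D3(BJ)/def2-SVP for energies, geometries and harmonic frequencies alike, an ideal gas at 298.15 K and 1 atm; in this class one molecule passes through the saddle point, and barriers count from the reactant at its lowest located minimum. Added here are the changes in zero-point energy and thermal enthalpy and the entropy term, which is minus the temperature times the change in entropy. The barrier goes from 35.2 kcal/mol in electronic energy to 32.4 kcal/mol in free energy: by -2.8 kcal/mol. One molecule keeps its translation and nearly all its rotation: the entropy term alone comes to -0.7 kcal/mol. 53 reactions counted for the class: a median correction of -2.1 kcal/mol, four in five between -2.8 kcal/mol and -1.3 kcal/mol; here it lies at the lower end of that range. What to try on a further reaction of the class: take off 2.1 kcal/mol, allow a margin of 0.8 kcal/mol; at least four cases in five stayed inside that. For this reaction the median correction gives 33.1 kcal/mol, the computed barrier 32.4 kcal/mol: a gap of 0.7 kcal/mol, inside the margin.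

How often such an estimate holds was counted on some computed cases of the class; for further cases it may hold less often.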